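How far does the barrier of this one step differ from one level of theory to another?

Let us begin with what sits on the reacting atoms in the reaction as drawn: `Fc1ccccc1[C:7]#[N+:1][S-:8].CC(C)(C)[C:6]#[CH:4]>>CC(C)(C)[c:6]1[c:7](-c2ccccc2F)[n:1][s:8][cH:4]1`. C7 bears a fluorophenyl ring and is bonded to N1, which carries the formal positive charge, and N1 in turn holds S8, which carries the formal negative charge. In the other molecule, C6 and C4 are the two carbons of the triple bond; C6 bears a tert-butyl group and C4 bears only a hydrogen. Two bonds form, C7-C6 and S8-C4, and the product holds a five-membered ring.

The step drawn here, read from left to right, is a 1,3-dipolar cycloaddition of a nitrile sulfide to an alkyne.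

The saddle point and the minima on both sides were optimised at B3LYP-D3(BJ)/def2-SVP, and every other level here is a single point on those structures. So what does each level give for the barrier and for the reaction energy? And by how much does each barrier shift against the level of the geometry?

For the energies, barriers are counted from the separated molecules; unless something else is named they are given in electronic energy, in the gas phase, at B3LYP-D3(BJ)/def2-SVP.

We take the geometry's own level first. The calculation gives a barrier of 11.7 kcal/mol in electronic energy above the separated molecules at B3LYP-D3(BJ)/def2-SVP in the gas phase. Beside it stands a -75.0 kcal/mol reaction energy in electronic energy between the separate, relaxed molecules of the two sides at B3LYP-D3(BJ)/def2-SVP in the gas phase.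

Now take the dispersion term away. The step then has a barrier of 21.9 kcal/mol in electronic energy above the separated molecules at B3LYP/def2-SVP//B3LYP-D3(BJ)/def2-SVP in the gas phase. It comes with a -63.3 kcal/mol reaction energy in electronic energy between the separate, relaxed molecules of the two sides at B3LYP/def2-SVP//B3LYP-D3(BJ)/def2-SVP in the gas phase. For that term alone, at B3LYP-D3(BJ)/def2-SVP, in electronic energy, the D3(BJ) dispersion term lowers the barrier, counted from the separated molecules, by 10.2 kcal/mol.

Next we change both functional and basis set. The same saddle point carries a barrier of 13.8 kcal/mol in electronic energy above the separated molecules at PBE0-D3(BJ)/def2-TZVP//B3LYP-D3(BJ)/def2-SVP in the gas phase. Beside it stands a -84.3 kcal/mol reaction energy in electronic energy between the separate, relaxed molecules of the two sides at PBE0-D3(BJ)/def2-TZVP//B3LYP-D3(BJ)/def2-SVP in the gas phase. Going from B3LYP-D3(BJ)/def2-SVP to PBE0-D3(BJ)/def2-TZVP//B3LYP-D3(BJ)/def2-SVP, in electronic energy in the gas phase, raises the barrier, counted from the separated molecules, by 2.1 kcal/mol.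

A further functional, with that same basis set, is our next stop. Here the computed result is a barrier of 15.6 kcal/mol in electronic energy above the separated molecules at ωB97M-V/def2-TZVP//B3LYP-D3(BJ)/def2-SVP in the gas phase. It comes with a -82.9 kcal/mol reaction energy in electronic energy between the separate, relaxed molecules of the two sides at ωB97M-V/def2-TZVP//B3LYP-D3(BJ)/def2-SVP in the gas phase. Going from B3LYP-D3(BJ)/def2-SVP to ωB97M-V/def2-TZVP//B3LYP-D3(BJ)/def2-SVP, in electronic energy in the gas phase, raises the barrier, counted from the separated molecules, by 3.9 kcal/mol.

Last come two levels that share one functional and differ in basis set, starting with the basis set of the geometry's own level. The step has a barrier of 14.9 kcal/mol in electronic energy above the separated molecules at ωB97X-D/def2-SVP//B3LYP-D3(BJ)/def2-SVP in the gas phase. Beside it stands a -83.1 kcal/mol reaction energy in electronic energy between the separate, relaxed molecules of the two sides at ωB97X-D/def2-SVP//B3LYP-D3(BJ)/def2-SVP in the gas phase. Going from B3LYP-D3(BJ)/def2-SVP to ωB97X-D/def2-SVP//B3LYP-D3(BJ)/def2-SVP, in electronic energy in the gas phase, raises the barrier, counted from the separated molecules, by 3.2 kcal/mol.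

Now the second basis set of the pair. The saddle point carries a barrier of 17.8 kcal/mol in electronic energy above the separated molecules at ωB97X-D/def2-TZVP//B3LYP-D3(BJ)/def2-SVP in the gas phase. It comes with a -80.8 kcal/mol reaction energy in electronic energy between the separate, relaxed molecules of the two sides at ωB97X-D/def2-TZVP//B3LYP-D3(BJ)/def2-SVP in the gas phase. Going from B3LYP-D3(BJ)/def2-SVP to ωB97X-D/def2-TZVP//B3LYP-D3(BJ)/def2-SVP, in electronic energy in the gas phase, raises the barrier, counted from the separated molecules, by 6.2 kcal/mol.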